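The bonds that have to be broken in `N#C[C:10]1=[CH:5][CH:3]=[CH:7][CH2:2][S:4](=O)(=O)[CH2:8]1>>N#C[C:10](/[CH:5]=[CH:3]\[CH:7]=[CH2:2])=[CH2:8].O=[S:4]=O` are C2-S4 and C8-S4; no pair of atoms that was apart becomes bonded. As drawn, from left to right, this step is a cheletropic loss of sulfur dioxide from a 2,7-dihydrothiepine 1,1-dioxide to a hexa-1,3,5-triene whose middle double bond is cis along the chain. The reactant `N#C[C:10]1=[CH:5][CH:3]=[CH:7][CH2:2][S:4](=O)(=O)[CH2:8]1` is a seven-membered ring of six carbons and one sulfur. S4 bears two oxo oxygens and is bonded to the methylene carbons C2 and C8. C7 is the alkene carbon bonded to C2, and C10, bonded to C8, carries the cyano group. The two ring double bonds lie between C10 and C5 and between C3 and C7, linked through the single bond C3-C5. Along the carbon chain, C5-C10 drops to a single bond and C7-C3 drops to a single bond, while C2-C7, C3-C5 and C10-C8 each rise to a double bond. C2 and C8 are now the terminal methylene carbons of the open chain `[CH2:2]=[CH:7]/[CH:3]=[CH:5]\[C:10](=[CH2:8])C#N`, with the cyano group on C10 beside the new double bond to C8. S4 departs with both its oxygens as `O=S=O`. Counted from the reactant at its lowest located minimum: electronic energies, gas phase, geometries from B3LYP-D3(BJ)/def2-SVP throughout. At B3LYP-D3(BJ)/def2-SVP this step's barrier is 21.0 kcal/mol, at B3LYP-D3(BJ)/def2-TZVP 25.7 kcal/mol: a move by +4.7 kcal/mol. Eight of ten of the 109 steps of its class computed alike show a move between +4.3 kcal/mol and +5.3 kcal/mol, with a median of +4.9 kcal/mol: this step lies inside that span. A next step of this class computed alike: its barrier at B3LYP-D3(BJ)/def2-SVP plus the class's median, give or take 0.6 kcal/mol, is what to expect at B3LYP-D3(BJ)/def2-TZVP: it held in eight of ten or more of these steps. This step's own barriers, 21.0 kcal/mol at B3LYP-D3(BJ)/def2-SVP and 25.7 kcal/mol at B3LYP-D3(BJ)/def2-TZVP, differ by 4.7 kcal/mol; with the median added the sum reads 25.9 kcal/mol and misses by 0.2 kcal/mol: within the allowance. This step belongs to the 109 steps counted. This step's barrier is better taken from ωB97M-V/def2-TZVP, which on the same geometries gives 36.9 kcal/mol.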